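`C[Si](C)(C)[c:8]1[cH:4][cH:6]oc(=O)[cH:1]1.FC(F)[C:7]#[CH:2]>>C[Si](C)(C)[C:8]1=[CH:4][C@H:6]2OC(=O)[C@@H:1]1[CH:2]=[C:7]2C(F)F`

`C[Si](C)(C)[c:8]1[cH:4][cH:6]oc(=O)[cH:1]1.Br[C:7]#[CH:2]>>C[Si](C)(C)[C:8]1=[CH:4][C@@H:6]2OC(=O)[C@H:1]1[CH:2]=[C:7]2Br`

The pair shown is made of two reactions of a single class: from left to right as drawn, a Diels-Alder reaction of a 2-pyrone with an alkyne each time.

One group separates the two reactions: the difluoromethyl member has a difluoromethyl group on C7 where the bromo member has a bromine atom. The left-hand side of each reaction holds two molecules: a pyrone bearing a trimethylsilyl group on C8, and an alkyne whose triple bond joins C7 to C2, with a hydrogen on C2. In the pyrone, C1 stands next to the carbonyl carbon and C6 next to the ring oxygen, while C8 lies between C1 and C4. The right-hand side of each reaction holds one molecule, a six-membered carbon ring bridged by the oxygen and the carbonyl carbon of the former pyrone. Two bonds are new on that side in both members: C1-C2 and C6-C7. No link between atoms is gone. C1-C8 drops to a single bond, C4-C6 drops to a single bond, and C2-C7 drops from a triple to a double bond. C8-C4 rises to a double bond. The varied group stands on C7 on both sides, directly on an atom whose bonds change: on the left-hand side an alkyne carbon, on the right-hand side the ring carbon that carries the new bond to C6 and the double bond to C2.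

The reaction energies compared come from the single level B3LYP-D3(BJ)/def2-SVP, for the gas phase; lower means further towards the negative; at 1.0 kcal/mol or less apart, two reaction energies are too close to call; for both members the reaction energy is taken between the separate, relaxed molecules of the two sides, right-hand side less left-hand side; structures are not part of the comparison: reactants and products are those of B3LYP-D3(BJ)/def2-SVP, and so are the harmonic frequencies; each free energy is that of ideal gases at 1 atm and 298.15 K; two molecules end as one in both reactions: translation and rotation are given up for vibration, a loss of entropy that the free energy counts and the electronic energy does not. In electronic energy, -45.7 kcal/mol is computed as the reaction energy of the difluoromethyl member, -45.9 kcal/mol as that of the bromo member; the two differ by 0.2 kcal/mol: too close to call. The reaction energies in free energy are -27.6 kcal/mol (the difluoromethyl member) and -29.6 kcal/mol (the bromo member); the two differ by 2.0 kcal/mol, with the bromo member the lower. Subtracting the difluoromethyl member's reaction energy from the bromo member's gives the energy of a formal exchange: the bromo member's reaction forwards, the difluoromethyl member's backwards. The difluoromethyl member's reaction energy shifts by +18.1 kcal/mol between electronic energy and free energy; the bromo member's shifts by +16.3 kcal/mol; the difference between the two changes by 1.8 kcal/mol, from -0.2 kcal/mol to -2.0 kcal/mol. In this class, where 533 pairs of 315 reactions are counted, a reaction energy shifts by 17.9 kcal/mol in the median, a difference by 0.6 kcal/mol (sizes only); eight in ten differences change by 1.9 kcal/mol at most; ranking is possible in electronic energy for 414 pairs: in free energy the ranking comes out the same in 359, opposite in 2, too close to call in 53; this pair was itself counted. For one more pair from the class, carry the difference in electronic energy over unchanged; eight times out of ten the difference in free energy lies within 1.9 kcal/mol of that; of the 414 ranked pairs the ranking survives in 359; one reaction energy alone shifts by 17.9 kcal/mol in the median, at least double the 0.6 kcal/mol of a difference; the accuracy of the harmonic treatment is not what these counts test. Carried over unchanged, this pair's difference would be off by 1.8 kcal/mol, within the 1.9 kcal/mol allowed; no ranking can be given in electronic energy; in free energy the bromo member is the lower.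

How often such an estimate holds was counted on some computed cases of the class; for further cases it may hold less often.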